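`COC(=O)[C@:7]12[C@@H](C)[C@H](SC)[C@H:2]([CH:3]=[CH:1]1)[O:6][C:4]2=O>>COC(=O)[C:7]1=[CH:1][CH:3]=[CH:2][C@@H](SC)[C@@H]1C.O=[C:4]=[O:6]`

`COC(=O)[C@@:7]12[C@H](C)[C@@H]([N+](=O)[O-])[C@@H:2]([CH:3]=[CH:1]1)[O:6][C:4]2=O>>COC(=O)[C:7]1=[CH:1][CH:3]=[CH:2][C@H]([N+](=O)[O-])[C@H]1C.O=[C:4]=[O:6]`

The two reactions drawn here belong to one class: read from left to right, each is a retro-Diels-Alder loss of carbon dioxide from the bicyclic adduct of a 2-pyrone and an alkene.

Both members share one bicyclic skeleton, and the part that reacts is drawn the same in each. Bridgehead C7 carries a methyl ester group, and bridgehead C2 carries a single hydrogen. Three bridges of two atoms join these bridgeheads. One is C1 and C3, linked by a double bond, with C1 on C7 and C3 on C2. Another is C4 and O6, with carbonyl carbon C4 on C7 and O6 on C2. The third is a pair of saturated carbons, and the one bonded to C7 bears a methyl group in both members.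

In both reactions two bonds break, C7-C4 and C2-O6, and no link forms between atoms that were apart. C7-C1 rises to a double bond, and so does C3-C2, while C1-C3 drops to a single bond. O6-C4 rises to a double bond as well.

The one change is the group on the remaining saturated carbon, the one bonded to C2: a methylthio group, attached through sulfur, in the methylthio member, and a nitro group, attached through nitrogen, in the nitro member. That carbon sits next to C2, an end of a breaking bond, and its own bonds stay as drawn.

One product is carbon dioxide, built from C4, O6 and the carbonyl oxygen. The other is a six-membered carbon ring with two conjugated double bonds, still carrying the ester, the methyl group and the varied group.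

For either member a barrier is the height above the reactant at its lowest located minimum; two barriers that lie 1.0 kcal/mol or less apart count as too close to call; electronic energy and the level B3LYP-D3(BJ)/def2-SVP apply to every barrier here; one set of geometries, from the gas phase, serves both media.

In the gas phase the barrier is 26.2 kcal/mol for the methylthio member and 29.6 kcal/mol for the nitro member; the methylthio member's is the lower by 3.4 kcal/mol.

The barriers in a conductor-like polarizable continuum model of toluene are 25.3 kcal/mol for the methylthio member and 29.1 kcal/mol for the nitro member; the methylthio member's is the lower by 3.8 kcal/mol.

The barriers move by -0.9 kcal/mol for the methylthio member and by -0.5 kcal/mol for the nitro member between the gas phase and the conductor-like model of toluene; the nitro member's barrier less the methylthio member's makes a gap of +3.4 kcal/mol before the change and of +3.8 kcal/mol after, a move of 0.4 kcal/mol.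

For the 115 pairs counted in this class, which 117 reactions make up, the sizes of the moves have these medians: 1.0 kcal/mol for a barrier, 0.2 kcal/mol for a gap; for eight of ten gaps the move is 0.3 kcal/mol or less; the order that is called in the gas phase, in 26 pairs, stands in the conductor-like model of toluene in 25, is turned round in none and is too close to call in 1; this pair is one of those counted.

With a further pair of the class in view, carry the gap over from the gas phase to the conductor-like model of toluene unchanged and allow 0.3 kcal/mol, which covers eight cases of ten; the barriers themselves move at least twice as far: 1.0 kcal/mol in the median against 0.2 kcal/mol; how true the continuum model is lies outside these numbers.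

With 0.4 kcal/mol, the move of this pair's gap lies beyond the allowance of 0.3 kcal/mol; the order of the two holds, with the methylthio member the lower in the gas phase as in the conductor-like model of toluene.

How often such an estimate holds was counted on some computed cases of the class; for further cases it may hold less often.

On the same geometries the more reliable ωB97M-V/def2-TZVP gives gas-phase barriers of 33.9 kcal/mol for the methylthio member and 37.2 kcal/mol for the nitro member.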